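I start with what sits around the reacting atoms in `CN(C)C(=O)[C:8]1=[CH:1][CH:5]=[CH:3][C@:9]1(C)[CH:6]=O>>CN(C)C(=O)[C@@:8]1([CH:6]=O)[CH:1]=[CH:5][CH:3]=[C:9]1C`. The ring has five carbons. C9 is saturated and carries a methyl group and the formyl carbon C6. Its ring neighbour C8 carries the dimethylamide group and is double-bonded to C1. On the right, C6 sits on C8 and the methyl group stays on C9. So C6-C9 breaks and a new bond C6-C8 forms. C8-C1 drops to a single bond and C1-C5 rises to a double bond. C5-C3 drops to a single bond and C9-C3 rises to a double bond.

The step drawn here, read from left to right, is a [1,5]-sigmatropic shift of an acyl group around a cyclopentadiene ring.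

Now I take the forecaster's reasoning. The forecaster reasoned that acyl groups should move easily in this way. It thought the carbonyl carbon could accept electron density from the diene into its empty antibonding orbital. That should put the barrier below that of an alkyl shift. The forecaster expected the amide group on C8 to pull electron density out of the diene. That should nudge the barrier up. For the end of the path, the forecaster reasoned that the product would lose the conjugation between the amide carbonyl and the diene. It expected two carbonyl groups on one saturated carbon to cost more than the methyl group on the double bond would repay. The product should then lie above the reactant.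

I fix my convention before I quote any energy. Unless something else is named, an energy here is an electronic energy at ωB97M-V/def2-TZVP on geometries from B3LYP-D3(BJ)/def2-SVP in the gas phase and a barrier is counted from the reactant at its lowest located minimum. The calculation gives a barrier of 26.5 kcal/mol at ωB97M-V/def2-TZVP//B3LYP-D3(BJ)/def2-SVP in the gas phase, in electronic energy, above the reactant at its lowest located minimum. The blind forecast of 26.0 kcal/mol for the barrier in electronic energy above the reactant at its lowest located minimum at ωB97M-V/def2-TZVP//B3LYP-D3(BJ)/def2-SVP in the gas phase turned out 0.5 kcal/mol too low, which counts as a hit.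

I move away from the bare electronic energy one kind at a time. Zero-point energy comes first, and I get a barrier of 25.1 kcal/mol at ωB97M-V/def2-TZVP//B3LYP-D3(BJ)/def2-SVP in the gas phase, in electronic energy with zero-point energy, above the reactant at its lowest located minimum. Next comes a barrier of 24.9 kcal/mol at ωB97M-V/def2-TZVP//B3LYP-D3(BJ)/def2-SVP in the gas phase, in enthalpy, above the reactant at its lowest located minimum. The free energy of activation is the free-energy gap between the saddle point and the reactant, the quantity that enters the rate constant in transition state theory. Here I read a barrier of 25.4 kcal/mol at ωB97M-V/def2-TZVP//B3LYP-D3(BJ)/def2-SVP in the gas phase, in free energy (harmonic, 1 atm), above the reactant at its lowest located minimum. With the standard state changed, I have a barrier of 25.4 kcal/mol at ωB97M-V/def2-TZVP//B3LYP-D3(BJ)/def2-SVP in the gas phase, in free energy (harmonic, 1 M), above the reactant at its lowest located minimum. Now I treat the low modes separately, and I get a barrier of 25.3 kcal/mol at ωB97M-V/def2-TZVP//B3LYP-D3(BJ)/def2-SVP in the gas phase, in free energy (low modes after Grimme, 1 atm), above the reactant at its lowest located minimum. With the standard state changed once more, I have a barrier of 25.3 kcal/mol at ωB97M-V/def2-TZVP//B3LYP-D3(BJ)/def2-SVP in the gas phase, in free energy (low modes after Grimme, 1 M), above the reactant at its lowest located minimum.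

I turn to the level of theory and keep the geometries. Keeping the structures of the saddle point and of the minima on both sides as B3LYP-D3(BJ)/def2-SVP gave them, the barrier in electronic energy above the reactant at its lowest located minimum in the gas phase is 24.6 kcal/mol at B3LYP-D3(BJ)/def2-SVP, 25.0 kcal/mol at M06-2X/6-31G(d), 26.4 kcal/mol at ωB97X-D/def2-SVP and 26.5 kcal/mol at ωB97M-V/def2-TZVP. With B3LYP-D3(BJ)/def2-SVP as the reference, M06-2X/6-31G(d)//B3LYP-D3(BJ)/def2-SVP moves the barrier, counted from the reactant at its lowest located minimum, by no more than 0.4 kcal/mol, in electronic energy in the gas phase: the two values count as about the same. With B3LYP-D3(BJ)/def2-SVP as the reference, ωB97X-D/def2-SVP//B3LYP-D3(BJ)/def2-SVP gives a barrier, counted from the reactant at its lowest located minimum, that is 1.8 kcal/mol higher, in electronic energy in the gas phase.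

Solvent comes last. At B3LYP-D3(BJ)/def2-SVP, in electronic energy, a conductor-like polarizable continuum model of toluene in place of the gas phase raises the barrier, counted from the reactant at its lowest located minimum, by 1.2 kcal/mol. At B3LYP-D3(BJ)/def2-SVP, in electronic energy, the SMD (solvation model based on density) continuum model of toluene in place of the gas phase raises the barrier, counted from the reactant at its lowest located minimum, by 1.3 kcal/mol. At B3LYP-D3(BJ)/def2-SVP, in electronic energy, a conductor-like polarizable continuum model of acetonitrile in place of the gas phase raises the barrier, counted from the reactant at its lowest located minimum, by 2.4 kcal/mol. At B3LYP-D3(BJ)/def2-SVP, in electronic energy, the SMD (solvation model based on density) continuum model of acetonitrile in place of the gas phase raises the barrier, counted from the reactant at its lowest located minimum, by 2.4 kcal/mol.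

That leaves the place where the step leads. I note a reaction energy of 2.0 kcal/mol at B3LYP-D3(BJ)/def2-SVP in the gas phase, in electronic energy, between the minima at the two ends of the path. I note a reaction energy of 1.6 kcal/mol at ωB97M-V/def2-TZVP//B3LYP-D3(BJ)/def2-SVP in the gas phase, in electronic energy, between the minima at the two ends of the path. The step also has a reaction energy of 3.1 kcal/mol at ωB97M-V/def2-TZVP//B3LYP-D3(BJ)/def2-SVP in the gas phase, in electronic energy, between the reactant and the product, each at its lowest located minimum. The blind forecast of 4.0 kcal/mol for the reaction energy in electronic energy between the reactant and the product, each at its lowest located minimum at ωB97M-V/def2-TZVP//B3LYP-D3(BJ)/def2-SVP in the gas phase turned out 0.9 kcal/mol too high, which counts as a hit.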